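Take the drawing and look at what sits on the reacting atoms: `COc1cccc(/[CH:6]=[CH:5]\[CH2:3][SiH3:4])c1>>COc1cccc([C@@H:6]([CH:5]=[CH2:3])[SiH3:4])c1`. On the left, C6 carries one hydrogen and a benzene ring, and that ring has a methoxy group meta to the point of attachment. C6 is joined by a double bond to C5, which carries one hydrogen. C5 is joined to C3, a methylene carbon, and C3 holds the silyl group, whose silicon is Si4 and whose other three bonds go to hydrogen. The aryl ring and C3 stand cis across the double bond as drawn.

As drawn, from left to right, this step is a 1,3-silyl shift of an allylsilane.

Nothing is added and nothing leaves: reactant and product are isomers, both neutral, with no formal charge anywhere. Walk along the chain C3, C5, C6 to see what the drawing requires. Si4-C6 forms: the silicon takes up a new bond to the carbon that holds the aryl ring. Si4-C3 breaks: the same silicon is lost from the methylene carbon. C3-C5 rises to a double bond, and C5-C6 drops to a single bond. The double bond has moved one place along the chain, and the silyl group has moved from one end of the chain to the other.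

On the right, C6 carries four different groups: a hydrogen, the aryl ring, the silyl group and the vinyl group made up of C5 and C3. That makes C6 a stereocentre, drawn as one configuration, and the reactant has no stereocentre. C3 is now a terminal methylene with two hydrogens and a double bond to C5, and C5 still carries its one hydrogen. Si4 starts on a carbon with two hydrogens and ends on a carbon with one hydrogen and the aryl ring. The three hydrogens on silicon stay in place, and the methoxy group and the bonds of the benzene ring stay unchanged in the drawing.

How far a bond has come means the share that it has made of its change in Wiberg bond order between the path's two ends; energies are electronic, at B3LYP-D3(BJ)/def2-SVP, in the gas phase, counted from the minimum at the reactant end of the path. This step's barrier is 47.3 kcal/mol and its reaction energy +4.0 kcal/mol. The saddle point in numbers: Si4-C6 2.40 Å (bond order 0.22) and Si4-C3 2.41 Å (bond order 0.22). 49%: so far, on the mean, the two forming and breaking bonds have come at the saddle point; over 45 steps of the class, computed alike, the median is 52%, and the middle eight tenths run from 50% to 54%: this step lies at the lower edge of that span, within a point of its end. Halved at the median of their reaction energies, +4.2 kcal/mol, these steps show a median of 51% at the saddle points of the less uphill half and of 53% in the other half: in this class the bonds have come less far at the saddle points of the less uphill steps; this step is of the less uphill half. Over 116 classes computed alike the classes' saddle points lie at a median of 27% in the most downhill third of the classes, by their median reaction energies (-107.7 kcal/mol to -31.9 kcal/mol), of 40% in the middle third and of 51% in the third at the uphill end (-6.0 kcal/mol to +37.8 kcal/mol); this step's class, at +4.2 kcal/mol, stands in the last third; for related steps textbooks know this direction, the more downhill the earlier the saddle point, as the Hammond postulate. Of every 100 steps of this step's class 0 have the bond in Si4-C6's place further along at the saddle point, 100 the one in Si4-C3's place, and in 0 the two are level or no call can be made; in this step Si4-C3 is the further along. On a next step of this step's class allow for 2 points to either side of the class's median: eight of ten or more of its steps lie within that; less far the less uphill that next step is.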